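`CC[C@H:5]([CH:2]=[CH2:7])[O:4][C:1](C)=[CH2:8]>>CC/[CH:5]=[CH:2]\[CH2:7][CH2:8][C:1](C)=[O:4]`

`C[C:1]([O:4][C@H:5](Cl)[CH:2]=[CH2:7])=[CH2:8]>>C[C:1](=[O:4])[CH2:8][CH2:7]/[CH:2]=[CH:5]\Cl`

The pair shown is made of two reactions of a single class: from left to right as drawn, a Claisen-type [3,3]-sigmatropic rearrangement of an allyl vinyl or allyl aryl ether, sulfide or amine each time.

The ethyl member and the chloro member share one skeleton and one set of bond changes. On the left-hand side of each stands an open-chain ether: O4 links C5, which carries the vinyl group of C2 and C7, to C1, which carries a methyl group and a double bond to the methylene carbon C8. On the right-hand side of each stands an open-chain methyl ketone with a carbon-carbon double bond further along its chain. C8-C7 is the new bond, and O4-C5 is lost. C1-O4 rises to a double bond, as does C5-C2. C8-C1 drops to a single bond, as does C2-C7. One group is changed: the ethyl member has an ethyl group on C5, and the chloro member has a chlorine atom there. On both sides the group sits directly on C5, an atom whose bonds change. On the left-hand side C5 is bonded to O4; on the right-hand side C5 is an alkene carbon.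

One definition serves both members: right-hand side less left-hand side, taken between the reactant and the product, each at its lowest located minimum; reactants and products keep the structures optimised at B3LYP-D3(BJ)/def2-SVP, at whichever level their energy is computed; a difference of 1.0 kcal/mol or less is too close to call; above that, the lower reaction energy is the more negative or less positive one; neither the kind of energy nor the medium changes: each number is an electronic reaction energy in the gas phase.

The ethyl member's reaction energy at B3LYP-D3(BJ)/def2-SVP amounts to -19.5 kcal/mol, the chloro member's to -19.3 kcal/mol; neither is named as the lower, since 0.2 kcal/mol is too close to call.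

The reaction energies at ωB97M-V/def2-TZVP are -18.8 kcal/mol (the ethyl member) and -19.9 kcal/mol (the chloro member); the two differ by 1.1 kcal/mol, with the chloro member the lower.

On paper, the chloro member's reaction forwards and the ethyl member's backwards add up to an exchange, whose energy is the chloro member's reaction energy less the ethyl member's.

From B3LYP-D3(BJ)/def2-SVP to ωB97M-V/def2-TZVP, +0.7 kcal/mol is the shift of the ethyl member's reaction energy and -0.6 kcal/mol that of the chloro member's; the difference reads +0.2 kcal/mol at B3LYP-D3(BJ)/def2-SVP and -1.1 kcal/mol at ωB97M-V/def2-TZVP and so changes by 1.3 kcal/mol.

From 1,490 reactions of this class 1,459 pairs were formed and counted: the median sizes are 1.1 kcal/mol for the shift of a reaction energy and 0.7 kcal/mol for the change of a difference; in eight pairs out of ten the change stays at 1.5 kcal/mol or less; a lower member is named at B3LYP-D3(BJ)/def2-SVP in 1,071 pairs; at ωB97M-V/def2-TZVP that member stays lower in 929, gives way in 1, and the call is too close in 141; this pair was itself counted.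

In the case of one more pair from this class, the difference at ωB97M-V/def2-TZVP can be put equal to the one at B3LYP-D3(BJ)/def2-SVP, a rule that is off by 1.5 kcal/mol or less eight times out of ten; in 929 of the 1,071 ranked pairs the lower member stays the same; one reaction energy alone shifts by 1.1 kcal/mol in the median, more than the 0.7 kcal/mol of a difference but short of double; agreement between the two settings is counted; the accuracy of either level is a separate matter.

The rule, applied to this pair, misses by 1.3 kcal/mol, within the 1.5 kcal/mol allowed; no ranking can be given at B3LYP-D3(BJ)/def2-SVP; at ωB97M-V/def2-TZVP the chloro member is the lower.

How often such an estimate holds was counted on some computed cases of the class; for further cases it may hold less often.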